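What can I say about this barrier before anything is computed for this molecule? I start with the drawing and nothing else.

The reactant is `C[C@@H]1[C@H](C)N1C`. With labels it reads `C[C@@H]1[N:3](C)[C@@H:8]1C`. I see a ring of three atoms: one nitrogen and two carbons. The nitrogen, N3, carries a methyl group. Both ring carbons carry a methyl group and a hydrogen. C8 is the ring carbon that holds H8, and C8 is bonded directly to N3.

Now the product, `C[C@@H]1[NH+:3](C)[C-:8]1C`. The former H8 sits on N3. N3 is drawn with a formal positive charge. C8 is drawn with a formal negative charge. The ring atoms are still joined as they were. So the list of changes is short: N3-H8 forms and C8-H8 breaks. One hydrogen moves from a carbon to the neighbouring nitrogen. At the saddle point the reacting atoms N3, C8 and H8 form a ring of three atoms.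

I have no calculation of this molecule yet. I do have a collection of relatives. What makes them relatives, and how many are there?

The class is defined by the bonds that form and break (N3-H8 forms, and C8-H8 breaks), by one reactant molecule and by the data set of Grambow, Pattanaik and Green, computed anew at B3LYP-D3(BJ)/def2-SVP; nothing else is shared by rule. The numbers of the class are counted over 52 of the reactions of this class from the data set of Grambow, Pattanaik and Green that we have computed anew, drawn by lot, each with a path of our own that joins its two ends.

Geometry comes before energy. How long are the two bonds to the moving hydrogen at those saddle points? For the forming bond the collection shows a median N3-H8 length of 1.18 Å at the transition states of the class and a 90th-percentile N3-H8 length of 1.25 Å. For the breaking bond it shows a median C8-H8 length of 1.39 Å and a 90th-percentile C8-H8 length of 1.57 Å.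

What does that say for my molecule? For the bond to nitrogen, the class card's estimate of 1.18 Å for N3-H8 at the transition state, made without this reaction, came out 0.03 Å too short. For the bond to carbon, the class card's estimate of 1.39 Å for C8-H8 at the transition state, made without this reaction, came out 0.03 Å too long. The optimised saddle point itself has lengths of 1.21 Å for N3-H8 and 1.36 Å for C8-H8 at the transition state. As for where it lies on the path, this is a central transition state.

Now the energies. I fix the convention once: the level is ωB97M-V/def2-TZVP//B3LYP-D3(BJ)/def2-SVP in the gas phase and the energies are given in electronic energy, unless something else is named; a barrier is counted from the minimum at the reactant end of the path.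

How high do the relatives have to climb? My anchor is a median barrier of the class of 75.6 kcal/mol in electronic energy above the minimum at the reactant end of the path. Where do they end up? The same count has a median reaction energy of the class of 51.0 kcal/mol in electronic energy.

How good is a median as a predictor within this collection? The test yields a mean absolute error of 8.9 kcal/mol for the card's own estimate of the barrier in electronic energy (the median of the other members), each member left out in turn.

And for my molecule? Here the class card's estimate of 75.3 kcal/mol for the barrier in electronic energy above the minimum at the reactant end of the path at ωB97M-V/def2-TZVP//B3LYP-D3(BJ)/def2-SVP in the gas phase, made without this reaction, came out 1.6 kcal/mol too low.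

That leaves the molecule's own numbers. The calculation finds a 76.9 kcal/mol barrier in electronic energy above the minimum at the reactant end of the path at ωB97M-V/def2-TZVP//B3LYP-D3(BJ)/def2-SVP in the gas phase. The charge-separated product ends the path with a reaction energy of 52.3 kcal/mol in electronic energy between the minima at the two ends of the path at ωB97M-V/def2-TZVP//B3LYP-D3(BJ)/def2-SVP in the gas phase.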